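`[Pd+:3]<-1(<-[P:2](C)(C)CC[P:1]1(C)C)[CH2:6][CH2:5]c1c(C(F)(F)F)cc(N2CC[C@@H](c3oc([nH]n3)=O)C2)cc1`

The bonds that change gather around H5 in this step: `[Pd+:3]<-1(<-[P:2](C)(C)CC[P:1]1(C)C)[CH2:6][CH2:5]c1c(C(F)(F)F)cc(N2CC[C@@H](c3oc([nH]n3)=O)C2)cc1>>[PdH+:3]<-1<-2(<-[P:2](C)(CC[P:1]2(C)C)C)<-[CH2:6]=[CH:5]1c1c(C(F)(F)F)cc(cc1)N1CC[C@@H](c2n[nH]c(o2)=O)C1`. In the drawing Pd3-H5 forms while C5-H5 breaks; C5 joins Pd3 as part of the bound alkene. In kind, the step is a beta-hydride elimination at cationic palladium. The ligands of Pd3 at the start include bis(dimethylphosphino)ethane. A neural network potential named OrbMol v2 gave energies and coordinates. At the start H5 and C5 are held by Pd3 in an agostic contact that is not drawn. At the start C6 stands across Pd3 from P1, at the end the former H5 from P2; rearranged forms were not computed. The system is a cation with one charge, taken without a counterion. C5 also carries a benzene ring, with a trifluoromethyl group ortho to C5 and, para to C5, the nitrogen of a pyrrolidine whose ring bears an oxadiazolone.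

The forecaster had the structures, the kind of step and a remark on the starting form, and no number. It reasoned that a cationic, electron-poor palladium under a strongly donating chelating diphosphine, with C5-H5 already leaning onto the metal, had done much of its bond reorganisation, leaving only a short slide of H5 and a rotation of C6 and C5 into a side-on alkene, and it committed to a very small barrier. The two phosphorus donors, it judged, made the hydride comfortable but held the alkene only moderately, as the cation offered little back-donation. The para amino donor seemed likely to ease the positive character building at C5 and to pull C6 nearer the metal, while the ortho trifluoromethyl group worked the other way by withdrawing electrons, twisting the ring and crowding the metal; the heterocyclic tail looked too remote to matter. Weighing the metal-hydride bond and conjugated alkene gained against the metal-carbon sigma bond lost, it placed the product a little uphill of the agostic minimum. It also pictured a fairly late saddle, with Pd3-H5 almost a full hydride bond and C5-H5 well stretched.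

OrbMol v2 imitates ωB97M-V/def2-TZVPD; a small network taught at that level on similar steps corrected its electronic energies. The electronic energies include no zero-point energy, while a hydrogen moves in this step. Energies are gas-phase electronic energy, measured from the first minimum. The path crosses a saddle point 7.4 kcal/mol above the start. The path was followed from one starting conformer. The guess of 4.0 kcal/mol for the barrier was 3.4 kcal/mol too low. The step ends 2.4 kcal/mol above its start. The guess for the end minus the start, 2.0 kcal/mol, turned out 0.4 kcal/mol too low.

The geometries follow the hydrogen first. C5-H5 moves from 1.17 Å at the outset to 1.70 Å at the top. The guess of 1.50 Å for C5-H5 in the transition structure came out 0.20 Å too short. At the top Pd3-H5 is 1.60 Å, at the finish 1.58 Å. The guess for Pd3-H5 in the transition structure, 1.62 Å, proved 0.02 Å too long. The carbon framework then takes up the alkene form. Pd3-C5 moves from 2.37 Å at the outset to 2.29 Å at the top. Pd3-C6 passes from 2.03 Å through 2.14 Å at the top to 2.29 Å. C6-C5 passes from 1.51 Å through 1.41 Å at the top to 1.37 Å. The two phosphorus atoms complete the picture. Pd3-P1 passes from 2.35 Å at the outset to 2.28 Å at the top and to 2.23 Å at the finish. Pd3-P2 moves from 2.23 Å through 2.31 Å at the top to 2.35 Å. The angle C6-Pd3-P2 is 95° at the outset, 97° at the top and 88° at the finish.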